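`C/[N+:8]([CH2-:1])=[CH:9]\C#N.FC(F)(F)[C:4]#[CH:2]>>C[N:8]1[CH2:1][C:4](C(F)(F)F)=[CH:2][C@H:9]1C#N`

`C/[N+:8]([CH2-:1])=[CH:9]\C#N.CCO[C:4]#[CH:2]>>CCO[C:4]1=[CH:2][C@H:9](C#N)[N:8](C)[CH2:1]1`

The pair shown is made of two reactions of a single class: from left to right as drawn, a 1,3-dipolar cycloaddition of an azomethine ylide to an alkyne each time.

Both the trifluoromethyl member and the ethoxy member start from the same ylide on the left-hand side: a chain of C1, N8 and C9, with a formal negative charge on the methylene carbon C1, a formal positive charge on N8, a methyl group on N8 and a cyano group on C9. The chain also holds a carbon-nitrogen double bond. The partner in each case is a terminal alkyne with its triple bond between C2 and C4, and C2 is the end that carries hydrogen. On the right-hand side of each reaction stands one neutral molecule, a five-membered ring of N8, C1, C4, C2 and C9. Two bonds form, the same two in both members: C9-C2 and C1-C4. None of the drawn bonds breaks. The triple bond C2-C4 appears on the right-hand side as a double bond inside the ring, and the carbon-nitrogen double bond of the ylide appears as a single bond. The formal charges are gone. The one changed group sits directly on C4, an atom whose bonds change, on both sides. In the trifluoromethyl member it is a trifluoromethyl group, in the ethoxy member an ethoxy group joined to C4 through its oxygen.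

What is compared throughout is the electronic reaction energy in the gas phase; one definition serves both members: right-hand side less left-hand side, taken between the separate, relaxed molecules of the two sides; the same structures, those optimised at B3LYP-D3(BJ)/def2-SVP, are used at both levels; which member has the lower, that is the more negative, reaction energy is said only for differences above 1.0 kcal/mol. Taken at B3LYP-D3(BJ)/def2-SVP, the reaction energy is -79.6 kcal/mol in the trifluoromethyl member's case and -83.4 kcal/mol in the ethoxy member's: a difference of 3.8 kcal/mol, and the ethoxy member lies lower. At ωB97M-V/def2-TZVP the trifluoromethyl member shows a reaction energy of -83.9 kcal/mol, the ethoxy member one of -88.8 kcal/mol; the difference comes to 4.9 kcal/mol, and the lower value belongs to the ethoxy member. The difference, the ethoxy member's reaction energy less the trifluoromethyl member's, is itself a reaction energy: that of a formal exchange, the ethoxy member's reaction run forwards and the trifluoromethyl member's run backwards. On going from B3LYP-D3(BJ)/def2-SVP to ωB97M-V/def2-TZVP the reaction energy of the trifluoromethyl member shifts by -4.3 kcal/mol, the one of the ethoxy member by -5.4 kcal/mol; the difference reads -3.8 kcal/mol at B3LYP-D3(BJ)/def2-SVP and -4.9 kcal/mol at ωB97M-V/def2-TZVP and so changes by 1.1 kcal/mol. Within the class (545 counted pairs from 374 reactions), the median shift of a reaction energy is 3.6 kcal/mol in size, the median change of a difference 0.8 kcal/mol; eight in ten differences change by 1.9 kcal/mol or less; 468 pairs can be ranked at B3LYP-D3(BJ)/def2-SVP, and at ωB97M-V/def2-TZVP the ranking is unchanged in 447, reversed in none and lost, as too close, in 21; this pair is part of that count. In the case of one more pair from this class, no correction is applied: the difference at B3LYP-D3(BJ)/def2-SVP is taken over at ωB97M-V/def2-TZVP, and eight times out of ten that misses by 1.9 kcal/mol or less; the ranking is kept in 447 of 468 ranked pairs; the 0.8 kcal/mol of a difference compares with 3.6 kcal/mol for a reaction energy on its own: at least double; what is measured is the change of level, not the error of either level. This pair's own difference changes by 1.1 kcal/mol between the two settings, within the rule's 1.9 kcal/mol; and the ethoxy member keeps the lower reaction energy from B3LYP-D3(BJ)/def2-SVP to ωB97M-V/def2-TZVP.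

How often such an estimate holds was counted on some computed cases of the class; for further cases it may hold less often.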